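In `C[CH:8](C)[Cl:6]`, C8 carries two methyl groups, one hydrogen and Cl6. The partner `C1CC[S:9]C1` is a ring of five atoms, four of them carbon. In that ring S9 stands between two methylene groups. The step as a whole is drawn as `C1CC[S:9]C1.C[CH:8](C)[Cl:6]>>C[CH:8](C)[S+:9]1CCCC1.[Cl-:6]`. On the right S9 is bonded to C8 and bears a formal positive charge, beside a chloride anion. So S9-C8 forms and C8-Cl6 breaks. As drawn, from left to right, this step is a bimolecular alkylation of a sulfide by an alkyl halide to a sulfonium salt.

From the structures one would expect S9 to attack C8 from the side opposite Cl6. The forecaster reasoned that a neutral sulfur and a merely fair chloride leaving group would both weigh on the barrier. The forecaster reasoned that the two methyl groups on C8 would help carry a positive charge at the transition state. It reasoned that Cl6 could therefore loosen ahead of the full approach of S9. The forecaster expected C8-Cl6 to change ahead of S9-C8. The forecaster argued that charge separation would develop on the way up and that the ion pair would lie above the neutral reactants in electronic energy. A late transition state should come of this, past the midpoint of the path. The forecaster pictured one concerted passage over a single transition state, with no intermediate.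

Barriers are counted from the complex of the two partners; unless something else is named they are given in electronic energy, in a conductor-like polarizable continuum model of acetonitrile, at B3LYP-D3(BJ)/ma-def2-SVP (with p functions on hydrogen); the geometries were optimised in that medium too. The bond orders are of Wiberg's kind, in the IAO basis and the charges are IAO charges. The bonds to look at on the climb are S9-C8 and C8-Cl6: at 1% of the stretch of the path in which the bonds change the electronic energy at B3LYP-D3(BJ)/ma-def2-SVP (with p functions on hydrogen) in a conductor-like polarizable continuum model of acetonitrile is 5.7 kcal/mol above the complex of the two partners, with S9-C8 at 3.15 Å (bond order 0.02), C8-Cl6 at 2.01 Å (0.82).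

Where does the transition state lie, and how do S9-C8 and C8-Cl6 stand there? The transition state comes at 45% of the stretch of the path in which the bonds change. At 45% of the stretch of the path in which the bonds change the electronic energy at B3LYP-D3(BJ)/ma-def2-SVP (with p functions on hydrogen) in a conductor-like polarizable continuum model of acetonitrile is 17.0 kcal/mol above the complex of the two partners, with S9-C8 at 2.69 Å (bond order 0.28), C8-Cl6 at 2.54 Å (0.34). The blind forecast that the transition state would be late does not hold: the two forming and breaking bonds have made 47% of their change in bond order at the transition state, on average: by that measure (under 40% early, over 60% late) it is central; where it lies on the way, in per cent of the stretch, is another measure.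

How high is the climb? In the calculation it comes to a barrier of 25.6 kcal/mol in electronic energy above the complex of the two partners at ωB97M-V/def2-TZVP//B3LYP-D3(BJ)/ma-def2-SVP (with p functions on hydrogen) in a conductor-like polarizable continuum model of acetonitrile. The path's own profile has a barrier of 17.0 kcal/mol in electronic energy above the complex of the two partners at B3LYP-D3(BJ)/ma-def2-SVP (with p functions on hydrogen) in a conductor-like polarizable continuum model of acetonitrile. The blind forecast of 27.0 kcal/mol for the barrier in electronic energy above the complex of the two partners at B3LYP-D3(BJ)/ma-def2-SVP (with p functions on hydrogen) in a conductor-like polarizable continuum model of acetonitrile came out 10.0 kcal/mol too high.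

Do the two bonds change together or one after the other? C8-Cl6 reaches half of its change at 36% of the stretch of the path in which the bonds change, and S9-C8 reaches half of its change at 60% of that stretch. C8-Cl6 is further along than S9-C8 at the transition state. Concerning the sequence, the blind forecast that C8-Cl6 would change before S9-C8 along the path holds: along the path C8-Cl6 changes before S9-C8. For the shape of the path as a whole, the forecast that the path would run in one stage holds: the path has a single stage.

Beyond the transition state the bonds to read are S9-C8 and C8-Cl6: at 97% of the stretch of the path in which the bonds change the electronic energy at B3LYP-D3(BJ)/ma-def2-SVP (with p functions on hydrogen) in a conductor-like polarizable continuum model of acetonitrile is 1.3 kcal/mol above the complex of the two partners, with S9-C8 at 2.06 Å (bond order 0.83), C8-Cl6 at 3.09 Å (0.03). The point at 97% of that stretch is not the path's end: its energy stands 9.5 kcal/mol above the minimum at the product end of the path. The calculation gives a -8.2 kcal/mol reaction energy in electronic energy between the minima at the two ends of the path at B3LYP-D3(BJ)/ma-def2-SVP (with p functions on hydrogen) in a conductor-like polarizable continuum model of acetonitrile. At this level, and between these minima, the forecast that the ion pair would lie above the neutral reactants does not hold.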